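Notes on this one. The forecaster saw the structures, the bonds that change, the level, the medium and what was asked, and it saw no number of the calculation. The step as drawn is `c1c(C(C)(C)C)ccc(c1)CCC(=S)N([C:6](=[O:4])[O:3][C:5](C)([CH3:8])C)[C@H](C)c1ccc(cc1)NS(=O)(=O)C>>CC(C)(c1ccc(CCC(N([C@@H](c2ccc(cc2)NS(=O)(C)=O)C)[C:6](=[O:3])[OH:4])=S)cc1)C.C[C:5](C)=[CH2:8]`.

This is a loss of isobutene from a tert-butyl carbamate.

Reading the left side: C6 is the carbonyl carbon, with a double bond to O4 and a single bond to O3. O3 links C6 to C5, and C5 carries three methyl groups. C8 is one of those methyl carbons, and H8 sits on it. C6 also bears the nitrogen, which carries a thiocarbonyl group. On the right side, the former H8 sits on O4, and C5 and C8 are doubly bonded in isobutene. So O4-H8 forms, O3-C5 breaks and C8-H8 breaks. C6-O4 drops to a single bond, while C6-O3 and C5-C8 each rise to a double bond.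

The forecaster reasoned that cleavage of O3-C5 would run well ahead of the proton transfer. It pictured a transition state like a tert-butyl cation paired with a carbamate anion. The proton should then move across inside that tight pair. The tertiary centre should stabilise the developing positive charge, though separating the charges should still cost a lot. The forecaster argued that the thiocarbonyl group would draw the nitrogen lone pair away from the carbamate carbonyl. That should make the departing fragment a better leaving group and O4 somewhat less basic. The forecaster judged the first effect to be the stronger, and it expected a barrier somewhat below that of an ordinary carbamate. The forecaster assumed that zero-point loss in the breaking carbon-hydrogen bond would lower the electronic barrier. It judged the entropy change to be small. The forecaster expected the proton to sit roughly between C8 and O4. It reasoned that a fairly basic oxygen would be taking the proton from a cation-like fragment. The proton should lie slightly closer to C8 than to O4.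

Behind energies and coordinates stands the neural network potential OrbMol v2. The potential was fitted to ωB97M-V in def2-TZVPD. A small network trained on like steps at the potential's target DFT level corrected the electronic energies.

For everything below, gas-phase free energy (298 K and 1 atm, low modes treated after Grimme) is meant, counted from the minimum at the start of the path.

The computation yields a 31.1 kcal/mol barrier for this step. The blind forecast of 32.0 kcal/mol for the barrier lay 0.9 kcal/mol too high. The step as a whole carries an energy of reaction of 7.7 kcal/mol between the minima at either end, with the products still together as one complex. The path started from a single starting conformer.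

On to the structures. The Wiberg bond orders come from GFN2-xTB. The reactant has O3-C5 measuring 1.48 Å at the reactant end. The transition state has O3-C5 measuring 2.37 Å in the transition structure, and with it a bond order of 0.10 for O3-C5. Around the carbonyl carbon, the same structure shows a bond order of 1.54 for C6-O3 beside a bond order of 1.41 for C6-O4. On the isobutene side, it shows a bond order of 1.36 for C5-C8.

Now H8. The methyl group of the reactant has a C8-H8 length of 1.09 Å in the path's first minimum. The optimised transition state has C8-H8 measuring 1.22 Å. The forecast of 1.28 Å for C8-H8 was 0.06 Å too long. That bond carries a bond order of 0.58 for C8-H8.

Last, the oxygen that receives H8. The product has O4-H8 of length 0.99 Å in the path's last minimum. The transition state has a bond order of 0.23 for O4-H8 in the transition state and an O4-H8 distance of 1.49 Å at the saddle. The guess of 1.36 Å for O4-H8 lay 0.13 Å too short. Thermal terms come from the uncorrected potential.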